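`C[N-:5][N+:4]#[C:7]C(F)(F)F.O=[N+]([O-])[CH:3]=[CH2:2]`

Notes to self on the nitrile imine plus nitroethene cycloaddition. The bonds: on the substituted carbon at carbon path, C7-C3 forms and N5-C2 forms. On the substituted carbon at nitrogen path, C7-C2 forms and N5-C3 forms. The partners are identical in both cases: the dipole `C[N-:5][N+:4]#[C:7]C(F)(F)F` and the alkene `O=[N+]([O-])[CH:3]=[CH2:2]`.

What the drawings say. C7 carries the trifluoromethyl group, N5 carries the methyl group, and N4 sits between them. C3 is the alkene carbon with the nitro group, and C2 is the methylene end. The fork is only about which alkene carbon meets which end of the dipole. With C3 on C7 the product is `C[N:5]1[CH2:2][C@@H:3]([N+](=O)[O-])[C:7](C(F)(F)F)=[N:4]1`, where the nitro-bearing carbon is next to the ring carbon that holds the trifluoromethyl group. With C3 on N5 the product is `C[N:5]1[N:4]=[C:7](C(F)(F)F)[CH2:2][C@@H:3]1[N+](=O)[O-]`, where the nitro-bearing carbon is next to the methylated nitrogen. Each product is a five-membered ring. In both, the drawn triple bond C7-N4 ends up as a double bond, and the alkene double bond drops to a single bond.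

Questions to carry along. How far apart are the reacting ends at each saddle point? How far has each new bond come? How high is each barrier from the common zero, and how wide is the gap?

Geometry comes before energies. In both paths the reacting atoms form a ring of five atoms at the transition state. The optimised saddle point with C3 on C7 has lengths of 2.37 Å for C7-C3 and 2.31 Å for N5-C2 at the transition state of the substituted carbon at carbon path. For anything about bond progress I need the convention: the bond orders are of Wiberg's kind, in the IAO basis, at B3LYP-D3(BJ)/def2-SVP. On that scale C7-C3 has covered 20% of the way to its product bond order at the transition state of the substituted carbon at carbon path, and N5-C2 has covered 24% of the way to its product bond order. Which of the two is ahead? In the calculation, at the transition state of the substituted carbon at carbon path, N5-C2 and C7-C3 are about equally far along.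

Now the other orientation, methylene end on C7. Its saddle point shows lengths of 2.27 Å for C7-C2 and 2.64 Å for N5-C3 at the transition state of the substituted carbon at nitrogen path. For the progress, C7-C2 has covered 24% of the way to its product bond order, and N5-C3 has covered 12% of the way to its product bond order. I leave these two values as they stand. As for where the saddle points lie along the way, the transition state is early in both paths.

Energies next. The convention, noted once: the level is ωB97M-V/def2-TZVP//B3LYP-D3(BJ)/def2-SVP in the gas phase and the energies are given in electronic energy, unless something else is named; a barrier is counted from the separated molecules. Where do the two products end up? Computed from the same pair of reactants, the reaction energy in electronic energy between the separate, relaxed molecules of the two sides at ωB97M-V/def2-TZVP//B3LYP-D3(BJ)/def2-SVP in the gas phase on the substituted carbon at nitrogen path, -75.4 kcal/mol, is lower than that on the substituted carbon at carbon path, -71.1 kcal/mol.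

Then the barriers, both counted from the same separated partners. The calculation finds that from the substituted carbon at carbon path to the substituted carbon at nitrogen path the barrier in electronic energy above the separated molecules at ωB97M-V/def2-TZVP//B3LYP-D3(BJ)/def2-SVP in the gas phase goes down by 2.5 kcal/mol, from 2.5 kcal/mol to 0.0 kcal/mol. For the verdict, the substituted carbon at nitrogen path is favoured over the substituted carbon at carbon path, of the paths computed.

One check for later reading: what do the barriers look like on the surface where the geometries were optimised? There, the barrier in electronic energy above the separated molecules at B3LYP-D3(BJ)/def2-SVP in the gas phase on the substituted carbon at carbon path, -1.9 kcal/mol, is higher than that on the substituted carbon at nitrogen path, -5.8 kcal/mol.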